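`c1ccc([C:5]#[N+:8][N-:3][C:1](C2CC2)=[CH2:2])cc1>>c1ccc([C:5]2=[N:8][N:3]=[C:1](C3CC3)[CH2:2]2)cc1`

`FC(F)[C:1](=[CH2:2])[N-:3][N+:8]#[C:5]c1ccccc1>>FC(F)[C:1]1=[N:3][N:8]=[C:5](c2ccccc2)[CH2:2]1`

The two reactions drawn here belong to one class: read from left to right, each is a 1,5-electrocyclisation of an N-vinyl nitrile imine.

Both reactions share one reacting chain of five atoms, C2, C1, N3, N8 and C5, and one phenyl ring on C5. Each reactant is a nitrile imine: C5 is triply bonded to N8, which carries the formal positive charge, and N8 is singly bonded to N3, which carries the formal negative charge. N3 bears a vinyl unit, with C1 joined to it and a double bond running from C1 to the methylene end C2. In both the cyclopropyl member and the difluoromethyl member the two ends of the chain join: the new bond C5-C2 forms and closes the ring, and no bond breaks. Within the ring, C1-C2 drops to a single bond, N3-C1 rises to a double bond, and C5-N8 drops to a double bond. The one group that changes stands on C1, an atom that is no end of the new bond but lies next to C2: a cyclopropyl group in the cyclopropyl member, a difluoromethyl group in the difluoromethyl member. Each product is a neutral five-membered ring of C5, N8, N3, C1 and C2, with two adjacent nitrogens, a methylene at C2, the phenyl ring on C5 and the varied group on C1.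

One set of geometries, from B3LYP-D3(BJ)/def2-SVP, serves both kinds of energy, and the harmonic frequencies come from there too; the zero of both barriers is the reactant at its lowest located minimum; the numbers compared are barriers at B3LYP-D3(BJ)/def2-SVP in the gas phase; two barriers that lie 1.0 kcal/mol or less apart count as too close to call; for the free energies every molecule counts as an ideal gas at 1 atm and 298.15 K. The cyclopropyl member comes to a barrier of 16.5 kcal/mol in electronic energy, the difluoromethyl member to one of 18.2 kcal/mol; between the two lies a gap of 1.7 kcal/mol, the cyclopropyl member being the lower. The barriers in free energy are 17.3 kcal/mol for the cyclopropyl member and 18.8 kcal/mol for the difluoromethyl member; the cyclopropyl member's is the lower by 1.5 kcal/mol. With the change of the kind of energy the cyclopropyl member's barrier moves by +0.8 kcal/mol and the difluoromethyl member's by +0.6 kcal/mol: the gap (the difluoromethyl member's barrier less the cyclopropyl member's) goes from +1.7 kcal/mol to +1.5 kcal/mol and so moves by 0.2 kcal/mol. For the 86 pairs counted in this class, which 59 reactions make up, by size, the median move is 0.7 kcal/mol for a barrier and 0.4 kcal/mol for a gap, and eight gaps of ten move by 0.6 kcal/mol or less; counted over the 41 pairs whose gap is called in electronic energy: the same order in free energy in 30, the other order in none, too close to call in 11; the count takes in this pair too. As for a further pair of this class, the gap in free energy is estimated as the gap in electronic energy, plus or minus 0.6 kcal/mol in eight cases of ten; a single barrier moves further, though by less than twice as much: 0.7 kcal/mol in the median against 0.4 kcal/mol; how true the harmonic treatment is lies outside these numbers. This pair's gap moves by 0.2 kcal/mol, within the allowance of 0.6 kcal/mol; the pair's order holds: the cyclopropyl member has the lower barrier in electronic energy and in free energy.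

How often such an estimate holds was counted on some computed cases of the class; for further cases it may hold less often.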